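How does this open chain close into two rings, and how high is the barrier on the way? The drawing already tells us which groups sit where: `NC(=O)[C:3](CCCC/[CH:9]=[CH:8]/[CH:4]=[CH2:1])=[CH2:2]>>NC(=O)[C@:3]12CCCC[C@H:9]1[CH:8]=[CH:4][CH2:1][CH2:2]2`. C3 carries the amide group and is double-bonded to C2, a methylene end. A chain of four methylene carbons links C3 to C9. C9 is double-bonded to C8, C8 is joined to C4, and C4 is double-bonded to C1, the second methylene end. As drawn, from left to right, this step is an intramolecular Diels-Alder reaction. Two bonds form, C1-C2 and C9-C3. The product as drawn holds two fused six-membered rings. C4-C8 rises to a double bond. C1-C4 drops to a single bond, C8-C9 drops to a single bond, and C2-C3 drops to a single bond. The transition state we follow is cis, with the amide carbonyl s-trans.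

What would one predict from the structures alone? The forecaster reasoned that the amide group would polarize C2-C3 and make C2 the electrophilic end. It reasoned that C1 would be an open methylene end, while C9-C3 would have to unite a secondary carbon with one that becomes quaternary. The forecaster expected C1-C2 to change before C9-C3. Both bonds should still develop in a single event, so that the path would run in one stage. The forecaster reasoned that the tether would ease the barrier and that the cis fusion at a quaternary centre should raise it. The forecaster concluded that the barrier would be that of an ordinary thermal reaction. A transition state near the middle of the path would be neither reactant-like nor product-like.

Now to the calculation, and two conventions. What follows is electronic energy at B3LYP-D3(BJ)/def2-SVP in the gas phase wherever nothing else is named, with each barrier counted from the minimum at the reactant end of the path. By bond order is meant the Wiberg bond order in the IAO basis.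

Watch the atoms C1, C2, C9 and C3: at 4% of the stretch of the path in which the bonds change the electronic energy at B3LYP-D3(BJ)/def2-SVP in the gas phase is 8.6 kcal/mol above the minimum at the reactant end of the path, with C1-C2 at 2.68 Å (bond order 0.07), C9-C3 at 2.81 Å (0.04).

Do C1-C2 and C9-C3 change together or one after the other? C1-C2 is half changed at 45% of the stretch of the path in which the bonds change. C9-C3 is half changed at 59% of that stretch. As for the sequence, the blind forecast that C1-C2 would change before C9-C3 along the path has the numbers leaning in its favour: they put C1-C2 ahead, though not by enough on every measure for a firm call. The forecast that the path would run in one stage holds: along the path the bonds change in one stage.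

How high is the climb? The calculation puts it at a barrier of 17.3 kcal/mol in electronic energy above the minimum at the reactant end of the path at B3LYP-D3(BJ)/def2-SVP in the gas phase. Beside it stands a barrier of 22.7 kcal/mol in electronic energy above the minimum at the reactant end of the path at ωB97M-V/def2-TZVP//B3LYP-D3(BJ)/def2-SVP in the gas phase. On the height, the blind forecast of 24.0 kcal/mol for the barrier in electronic energy above the minimum at the reactant end of the path at B3LYP-D3(BJ)/def2-SVP in the gas phase came out 6.7 kcal/mol too high.

Where does the transition state lie? The transition state lies at 41% of the stretch of the path in which the bonds change. The blind forecast that the transition state would be central does not hold: judged by how far the bond changes have come, the transition state is early. Back to the atoms C1, C2, C9 and C3: at 41% of the stretch of the path in which the bonds change the electronic energy at B3LYP-D3(BJ)/def2-SVP in the gas phase is 17.3 kcal/mol above the minimum at the reactant end of the path, with C1-C2 at 2.15 Å (bond order 0.42), C9-C3 at 2.50 Å (0.24).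

The point at 41% of that stretch is not the path's end: its energy stands 51.5 kcal/mol above the minimum at the product end of the path. The calculation gives a -34.2 kcal/mol reaction energy in electronic energy between the minima at the two ends of the path at B3LYP-D3(BJ)/def2-SVP in the gas phase.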